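The bonds to account for in `C[C@:2]1(c2cc(F)cc(F)c2)[CH:4]=[CH:5][CH2:6][S:1]1(=O)=O>>C/[C:2](c1cc(F)cc(F)c1)=[CH:4]/[CH:5]=[CH2:6].O=[S:1]=O` are five: C2-S1 and C6-S1 break, C2-C4 and C5-C6 rise to double bonds, and C4-C5 drops to a single bond. Start with the ring as drawn. It has five members: S1, C2, C4, C5 and C6. S1 sits between C2 and C6 and carries two oxygens, each doubly bonded. C4 and C5 have one hydrogen each and share the one double bond of the ring. The two carbons on sulfur are unlike. C6 is a plain methylene with two hydrogens. C2 has no hydrogen at all: it bears a methyl group and an aryl ring, and with S1 and C4 that gives four different neighbours, so C2 is a stereocentre. The aryl ring hangs on C2 through one carbon, with a fluorine on each of the two positions meta to that carbon.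

Now take the sulfur out. With both of its carbon links gone, S1 leaves with its two oxygens as sulfur dioxide, `O=S=O`. What stays behind is a chain of four carbons, C2, C4, C5 and C6, each end short of one bond, with the old double bond in the middle. Pushing that electron pair outward settles the count at both ends, and the chain becomes the diene `[CH2:6]=[CH:5]/[CH:4]=[C:2](/C)c1cc(F)cc(F)c1`. C2 keeps its methyl group and its aryl ring, but it now has three neighbours, and its stereocentre is gone. No carbon-carbon link breaks anywhere, and nothing changes on the aryl ring. In the calculation all of this is a single step, with one saddle point between the ring and the two products.

How high is that saddle point? Each number in a solvent rests on single points at the gas-phase geometries, in electronic energy at B3LYP-D3(BJ)/def2-SVP, and is set against the gas phase; the barrier is counted from the minimum at the reactant end of the path; up to 0.5 kcal/mol counts as about the same. For the step as drawn the calculation gives a barrier of 18.1 kcal/mol in the gas phase. For acetonitrile, the conductor-like model raises the barrier by 1.2 kcal/mol; SMD raises it by 1.3 kcal/mol. For toluene, the conductor-like model raises the barrier by 0.7 kcal/mol; SMD raises it by 0.5 kcal/mol: the second counts as about the same as in the gas phase. Acetonitrile and toluene leave the barrier about where the other does, 0.5 kcal/mol apart, both in the conductor-like model. Charges are IAO charges. The labelled atoms are S1 and the four ring carbons C2, C4, C5 and C6; at them C2-S1 and C6-S1 break, C2-C4 and C5-C6 rise to double bonds, and C4-C5 drops to a single bond. At the transition state the labelled atoms bear 0.60 e less charge, signs aside, than at the reactant end of the path. In every 100 steps computed alike whose labelled atoms bear over 0.10 e less charge, signs aside, at the transition state, acetonitrile in the conductor-like model lowers the barrier in 31, raises it in 34 and leaves it about the same in 35: this step belongs to the 34 with the higher barrier; in SMD acetonitrile raises this step's barrier. With the geometries unchanged, a better level, ωB97M-V/def2-TZVP, gives this step a gas-phase barrier of 32.3 kcal/mol.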